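Student: What happens when the cyclopentadiene meets this substrate, with the diphenylsquaramide present?

Tutor: Of the bonds that form in this step, which is the shorter at the transition state? Let us build up to that from the drawing: `[CH:6](/C(O)=O)=[CH:7]\c1oc2cc(C)ccc2n1.[CH:5]1[CH:9]=[CH:2]C[CH:4]=1.c1cc(Nc2c(Nc3ccccc3)c(c2=O)=O)ccc1>>[C@@H:2]12[CH:9]=[CH:5][C@@H:4]([C@H:7](c3nc4ccc(C)cc4o3)[C@H:6]1C(O)=O)C2.c1ccc(Nc2c(Nc3ccccc3)c(=O)c2=O)cc1`

Read left to right, the step is a Diels-Alder reaction of an unsaturated carbonyl compound with a squaramide beside it.

Begin with the atoms. C7 and C6 are the alkene carbons of the substrate: C7 carries the benzoxazole ring, and C6 carries the carboxylic acid group. C4, C5, C9 and C2 are the four alkene carbons of the cyclopentadiene, and a methylene group joins C2 to C4. Comparing the two sides of the arrow, C7-C4 and C6-C2 form. C7-C6 falls to a single bond, as do C4-C5 and C9-C2, while C5-C9 becomes double. The diphenylsquaramide is drawn the same on both sides.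

That leaves several open questions. Does the carbon bearing the benzoxazole ring or the carbon bearing the acid group stand closer to its partner at the transition state? How much bond order has each changing bond got there? How high does the barrier lie, and where does the step end? A neural network potential named OrbMol v2 supplied the energies and structures. The potential approximates ωB97M-V with def2-TZVPD. Energies and geometries both carry a correction from a small network trained on like steps at the potential's target DFT level.

Take the forming bonds: C6-C2 at the saddle point, 2.25 Å, is longer than C7-C4, 2.15 Å. The product has a C7-C4 distance of 1.57 Å at the path's product end and C6-C2 at 1.57 Å at the path's product end.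

Now for the electrons in these bonds: bond orders are Wiberg's, computed with GFN2-xTB. The saddle point has a C7-C4 bond order of 0.34 at the transition state and a C6-C2 bond order of 0.29. The alkene bond of the substrate stands at a C7-C6 bond order of 1.39. Around the cyclopentadiene carbons, the calculation returns a C4-C5 bond order of 1.43, a C5-C9 bond order of 1.42 and a C9-C2 bond order of 1.46.

How large is the barrier, then? One convention comes with the answer: the scale is gas-phase electronic energy, from the path's first minimum; in that minimum the molecules lie together as one complex. This step has a barrier of 15.7 kcal/mol. Only one starting arrangement and conformer of the partners was followed.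

And where does the step end? The computation shows a -22.0 kcal/mol reaction energy between the minima at either end, the products staying together as one complex. Not drawn is a hydrogen bond at all three points, from a hydrogen on nitrogen of the diphenylsquaramide to a carbonyl oxygen (two bonds from C6). Not drawn is a hydrogen bond at all three points, from another hydrogen on nitrogen of the diphenylsquaramide to a carbonyl oxygen (two bonds from C6).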